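In the reaction `C[c:6]1[n:9][c:5](C)[n:1](C)[c:8]1O>>C[C:6]1(/[C:8](O)=[N:1]/C)[N:9]=[C:5]1C`, methyl groups sit on C5, C6 and N1, a hydroxyl group sits on C8, and N9 bears no group at all. Steps of two public data sets, computed anew, with the same pattern of forming, breaking and order-changing bonds between the same elements make up its class.

What is the starting molecule? It is an imidazole, a five-membered ring of three carbons and two nitrogens, closed in the sequence N1, C5, N9, C6, C8. C5 stands between the two nitrogens. C8 stands between N1 and C6, and C6 lies next to N9. Each ring carbon carries one group, and the ring carbons carry no hydrogen.

Does anything enter or leave? Nothing does: one molecule goes in, one comes out, and the two are isomers. The hydroxyl group stays on C8, and each methyl group stays on the atom that bears it in the ring. No hydrogen changes its place.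

Which bonds are made and lost? One bond forms and one breaks. C5-C6 forms, a new bond between the two ring carbons that flank N9. N1-C5 breaks, so the five-membered ring opens. In the same step, C8-C6 drops to a single bond and N1-C8 rises to a double bond.

What is new in the product? A three-membered ring, an azirine, is new. Its atoms are C5, C6 and N9, and its double bond is C5-N9. C6 now bears its methyl group and, outside the ring, C8. C8 now bears the hydroxyl group and a double bond to N1, and N1 bears its methyl group at the end of this open chain.

On geometries from B3LYP-D3(BJ)/def2-SVP throughout: electronic energies in the gas phase, with barriers from the minimum at the reactant end of the path.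

From B3LYP/def2-SVP to B3LYP-D3(BJ)/def2-SVP this step's barrier goes from 95.5 kcal/mol to 95.7 kcal/mol: by +0.2 kcal/mol.

Among the 52 steps of its class computed alike the median move is +0.2 kcal/mol; between -0.2 kcal/mol and +0.5 kcal/mol lie eight of ten: this step lies inside that span.

The class's median move, +0.2 kcal/mol, is small: what counts on a next step of this class computed alike is the allowance: the barrier at B3LYP/def2-SVP with the median added came within 0.4 kcal/mol of the barrier at B3LYP-D3(BJ)/def2-SVP in eight of ten or more of these steps.

For this step the sum is 95.7 kcal/mol and the barrier at B3LYP-D3(BJ)/def2-SVP 95.7 kcal/mol: 0.0 kcal/mol apart, within the allowance; without the median added the miss is 0.2 kcal/mol; this step is itself among the 52 steps counted.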